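How high is the barrier for this ring closure between a carbonyl oxide and a nitroalkene, and how far does that number differ from one setting of the calculation to another?

Let us begin with the drawing. The reaction as drawn is `[CH2:2]=[O+:7][O-:6].CC(C)/[CH:3]=[CH:8]/[N+](=O)[O-]>>CC(C)[C@@H:3]1[CH2:2][O:7][O:6][C@H:8]1[N+](=O)[O-]`.

Look at the left-hand partner. It is a chain of three heavy atoms: the methylene carbon C2, which bears two hydrogens, then the central oxygen O7 with a formal positive charge, then the terminal oxygen O6 with a formal negative charge. C2 and O7 share a double bond, while O7 and O6 share a single one.

Now take the right-hand partner. Its double bond joins C3 and C8 and is drawn trans. C3 carries an isopropyl group and one hydrogen, and C8 carries a nitro group and one hydrogen. So each alkene carbon has one substituent, and the two substituents are different groups.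

Next, read across the arrow. In the product, C2 is bonded to C3, and O6 is bonded to C8. The new bonds are therefore C2-C3 and O6-C8, and they belong to the same step. The methylene end of the chain has joined the carbon with the isopropyl group, and the terminal oxygen has joined the carbon with the nitro group. C2-O7 drops to a single bond, and C3-C8 drops to a single bond. The product holds every atom of both partners. It has a five-membered ring of three carbons and two oxygens, with the oxygen-oxygen bond intact, the isopropyl group on C3 and the nitro group on C8. The saddle point between these structures has the exo shape, and the barrier in question belongs to this one saddle point.

Energies are electronic, at B3LYP-D3(BJ)/def2-SVP; the barrier is counted from the complex of the two partners; each number in a solvent rests on single points at the gas-phase geometries and is set against the gas phase; 0.5 kcal/mol or less counts as about the same.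

The calculation finds a barrier of 2.0 kcal/mol in the gas phase.

In kcal/mol, acetonitrile moves the barrier up 0.3 in the conductor-like model and down 0.2 in SMD, toluene up 0.1 and down 0.2: none by more than 0.5, so all four count as about the same as in the gas phase.

The charges are IAO charges.

The labelled atoms are, as drawn, the methylene carbon C2, the central oxygen O7, the terminal oxygen O6 and the alkene carbons C3 and C8; at them the bonds C2-C3 and O6-C8 form, and C2-O7 and C3-C8 drop to single bonds.

Signs aside, the labelled atoms bear about as much charge at the transition state as at the reactant end of the path: within 0.10 e.

Take the 8,461 steps computed alike whose labelled atoms bear about as much charge, signs aside, at the transition state, within 0.10 e: in every 100 of them acetonitrile in the conductor-like model lowers the barrier in 54, leaves it about the same in 33 and raises it in 13; this step is among the 33 with about the same barrier; in SMD acetonitrile leaves this step's barrier about the same.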